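The drawing pairs a terminal alkyne with a small sulfenic acid: `Fc1cccc(C[C:2]#[CH:9])c1.C[S:4][OH:6]>>C[S@:4](/[CH:9]=[CH:2]/Cc1cccc(F)c1)=[O:6]`. I read the groups around the reacting atoms first. C9 is the end carbon of the alkyne and carries its own hydrogen. C2, the inner alkyne carbon, carries a methylene group, and that methylene links it to a benzene ring with fluorine in the meta position. On the other partner, S4 carries a methyl group and O6, and O6 carries H6.

Now compare the two sides. H6 starts on O6 and ends on C2, while S4 ends on the terminal carbon, C9. Two bonds form, C2-H6 and C9-S4, and O6-H6 breaks. C2-C9 is drawn triple on the left and double on the right, and the sulfur carries a doubly bonded oxygen in the product. The step drawn here, read from left to right, is a syn addition of a sulfenic acid to an alkyne over five centres, giving the vinyl sulfoxide.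

Before planning around this step, I have some plain questions. How high is its barrier? What is its reaction energy? How far do these figures differ from level to level on the same structures?

The saddle point and the minima on both sides were optimised at B3LYP-D3(BJ)/def2-SVP, and each of the other levels is a single-point energy on those structures. The level here is B3LYP-D3(BJ)/def2-SVP in the gas phase and the kind of energy electronic energy, save where another is named; a barrier is measured from the complex of the two partners. For this step the calculation gives a 19.8 kcal/mol barrier at B3LYP-D3(BJ)/def2-SVP in the gas phase, in electronic energy, above the complex of the two partners. The step also comes with a -15.3 kcal/mol reaction energy at B3LYP-D3(BJ)/def2-SVP in the gas phase, in electronic energy, between the minima at the two ends of the path.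

Now for the other levels, starting with PBE0-D3(BJ)/def2-SVP. The single points there give a 16.5 kcal/mol barrier at PBE0-D3(BJ)/def2-SVP//B3LYP-D3(BJ)/def2-SVP in the gas phase, in electronic energy, above the complex of the two partners. Alongside it stands a -20.5 kcal/mol reaction energy at PBE0-D3(BJ)/def2-SVP//B3LYP-D3(BJ)/def2-SVP in the gas phase, in electronic energy, between the minima at the two ends of the path. Set against B3LYP-D3(BJ)/def2-SVP, PBE0-D3(BJ)/def2-SVP//B3LYP-D3(BJ)/def2-SVP lowers the barrier, counted from the complex of the two partners, by 3.3 kcal/mol, both in electronic energy in the gas phase.

The same functional with another basis set is PBE0-D3(BJ)/def2-TZVP. This step now has a 15.5 kcal/mol barrier at PBE0-D3(BJ)/def2-TZVP//B3LYP-D3(BJ)/def2-SVP in the gas phase, in electronic energy, above the complex of the two partners. The energy between the two ends comes out as a -30.3 kcal/mol reaction energy at PBE0-D3(BJ)/def2-TZVP//B3LYP-D3(BJ)/def2-SVP in the gas phase, in electronic energy, between the minima at the two ends of the path. Set against B3LYP-D3(BJ)/def2-SVP, PBE0-D3(BJ)/def2-TZVP//B3LYP-D3(BJ)/def2-SVP lowers the barrier, counted from the complex of the two partners, by 4.3 kcal/mol, both in electronic energy in the gas phase.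

Next comes a different functional, in M06-2X/def2-TZVP. On the same structures the step shows a 23.4 kcal/mol barrier at M06-2X/def2-TZVP//B3LYP-D3(BJ)/def2-SVP in the gas phase, in electronic energy, above the complex of the two partners. Beside that barrier stands a -21.1 kcal/mol reaction energy at M06-2X/def2-TZVP//B3LYP-D3(BJ)/def2-SVP in the gas phase, in electronic energy, between the minima at the two ends of the path. Set against B3LYP-D3(BJ)/def2-SVP, M06-2X/def2-TZVP//B3LYP-D3(BJ)/def2-SVP raises the barrier, counted from the complex of the two partners, by 3.6 kcal/mol, both in electronic energy in the gas phase.

The remaining level is ωB97X-D/6-311+G(d,p), which brings its own functional and basis set. Its single points give a 26.0 kcal/mol barrier at ωB97X-D/6-311+G(d,p)//B3LYP-D3(BJ)/def2-SVP in the gas phase, in electronic energy, above the complex of the two partners. For the whole step there is a -16.1 kcal/mol reaction energy at ωB97X-D/6-311+G(d,p)//B3LYP-D3(BJ)/def2-SVP in the gas phase, in electronic energy, between the minima at the two ends of the path. Set against B3LYP-D3(BJ)/def2-SVP, ωB97X-D/6-311+G(d,p)//B3LYP-D3(BJ)/def2-SVP raises the barrier, counted from the complex of the two partners, by 6.2 kcal/mol, both in electronic energy in the gas phase.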